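How high is the barrier of this step, and how long are its two changing bonds at the transition state, if all I have is the drawing?

Begin with what the forecaster could see: the structures, the bonds that change, the level and the medium. What it could not see was any number from the calculation. Here is the step as drawn: `c1(c2c(c(OC)c(c1C[N:5](CCNc1ccnc3cc(ccc31)Cl)CCC[CH2:9][Br:2])C(F)(F)F)cccc2)OC>>[CH2:9]1CCC[N+:5]1(Cc1c(c(c2c(c1OC)cccc2)OC)C(F)(F)F)CCNc1ccnc2c1ccc(c2)Cl.[Br-:2]`

The change drawn is a displacement of bromide by an amine of the same chain, which closes a ring.

Read the reactant with care. N5 carries a methylene joined to the ring with the trifluoromethyl group, an ethylene linker to a secondary amine, and a chain of four carbons with Br2 on its terminal carbon, C9. N5-C9 forms and C9-Br2 breaks. The product holds a five-membered ring around a positively charged nitrogen, beside a bromide anion.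

Now the forecaster's reasoning. The forecaster reasoned that a neutral molecule would become a separated charge pair. It thought this separation would make the step costly. It expected some relief from closing a five-membered ring, which should freeze only a few rotors. It also expected relief from bromide as a good leaving group. The forecaster thought that the ring with the trifluoromethyl group would slightly reduce the nucleophilicity of N5. The forecaster concluded that no association entropy would be lost, and it judged that the cost would remain considerable.

For the transition state, the forecaster pictured C9-Br2 stretched well beyond its normal length. It reasoned that N5-C9 should be fairly short, since the developing ammonium centre would need close contact to pay for the departure of bromide. It expected the ring to keep that bond slightly longer than in open systems.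

Now to the calculation. The energies and geometries are those of OrbMol v2, which is a neural network potential. Values are gas-phase free energy (low modes treated after Grimme, at 298 K and 1 atm), counted from the minimum at the start of the path, unless noted.

Take the height of the step. The computation finds a barrier of 26.6 kcal/mol. The blind forecast of 24.0 kcal/mol for the barrier lies 2.6 kcal/mol under the calculated value. The path was followed from a single initial conformer.

Between the two sides of the step there is a reaction energy that comes to 9.9 kcal/mol from start to end of the path, the products lying together as an ion pair.

How far have the two bonds come? Wiberg bond orders are those of GFN2-xTB. The saddle point has N5-C9 with a bond order of 0.34 at the saddle point and C9-Br2 with a bond order of 0.52.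

Next, the bond that forms. The optimised product has N5-C9 of length 1.53 Å at the path's product end, and the saddle point has N5-C9 measuring 2.03 Å in the transition structure. The guess of 2.05 Å for N5-C9 is 0.02 Å longer than the calculated value.

That leaves the bond to bromine. The optimised reactant has C9-Br2 at 1.96 Å at the path's start, and the saddle point has C9-Br2 at 2.55 Å at the saddle point. The guess of 2.58 Å for C9-Br2 is 0.03 Å longer than the calculated value. The potential was trained to match ωB97M-V in def2-TZVPD. The uphill reaction energy belongs to the gas phase. A polar solvent stabilises the ammonium and bromide ions, and there such a ring closure runs downhill.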